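Start with what the drawing alone can vouch for. The diene `N#C[C:7]1=[CH:4][CH:1]=[CH:2]C1` is a five-membered carbon ring, and one cyano group stands on C7, an end carbon of the diene unit; the other end, C2, bears a hydrogen, and a methylene group joins C2 and C7. The alkyne `[CH:9]#[C:8]C#N` has its own cyano group on C8, while C9 carries only a hydrogen. With labels, the step is `N#C[C:7]1=[CH:4][CH:1]=[CH:2]C1.N#C[C:8]#[CH:9]>>N#C[C@:7]12C[C@H:2]([CH:1]=[CH:4]1)[CH:9]=[C:8]2C#N`.

What has to change? Two bonds form: C7-C8 is a new bond between the two cyano-bearing carbons, and C2-C9 is a new bond between the two carbons that bear hydrogen. Within the diene, C7-C4 drops to a single bond, C1-C2 drops to a single bond, and C4-C1 rises to a double bond. The alkyne bond C8-C9 is drawn as a double bond in the product `N#CC1=C[C@H]2C=C[C@]1(C#N)C2`, where the methylene group has become a bridge. At the saddle point the reacting atoms form a ring of six atoms. That saddle point and the minima on both sides were optimised at B3LYP-D3(BJ)/def2-SVP; each other level named below is a single point on those structures.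

A sceptic now asks what a barrier for this step means at all. How high is it, and how far does the number depend on the level that is named with it? A convention comes before any answer: what follows is electronic energy at B3LYP-D3(BJ)/def2-SVP in the gas phase wherever nothing else is named, with each barrier counted from the separated molecules.

The geometry's own level yields a barrier of 13.5 kcal/mol in electronic energy above the separated molecules at B3LYP-D3(BJ)/def2-SVP in the gas phase. What does the other basis set give under the same name? The single points return a barrier of 12.2 kcal/mol in electronic energy above the separated molecules at B3LYP-D3(BJ)/6-31G(d)//B3LYP-D3(BJ)/def2-SVP in the gas phase. And the next level in the series? There the calculation finds a barrier of 16.7 kcal/mol in electronic energy above the separated molecules at M06-2X/6-31G(d)//B3LYP-D3(BJ)/def2-SVP in the gas phase. The remaining level shows a barrier of 11.3 kcal/mol in electronic energy above the separated molecules at PBE0-D3(BJ)/def2-SVP//B3LYP-D3(BJ)/def2-SVP in the gas phase.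

What is released once both bonds are closed? In the same order, the results begin with a reaction energy of -30.3 kcal/mol in electronic energy between the separate, relaxed molecules of the two sides at B3LYP-D3(BJ)/def2-SVP in the gas phase. Next stands a reaction energy of -31.5 kcal/mol in electronic energy between the separate, relaxed molecules of the two sides at B3LYP-D3(BJ)/6-31G(d)//B3LYP-D3(BJ)/def2-SVP in the gas phase. Then comes a reaction energy of -35.2 kcal/mol in electronic energy between the separate, relaxed molecules of the two sides at M06-2X/6-31G(d)//B3LYP-D3(BJ)/def2-SVP in the gas phase. The series closes with a reaction energy of -40.7 kcal/mol in electronic energy between the separate, relaxed molecules of the two sides at PBE0-D3(BJ)/def2-SVP//B3LYP-D3(BJ)/def2-SVP in the gas phase.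

What remains to be known is each difference from the geometry's own level. Going from B3LYP-D3(BJ)/def2-SVP to B3LYP-D3(BJ)/6-31G(d)//B3LYP-D3(BJ)/def2-SVP, in electronic energy in the gas phase, lowers the barrier, counted from the separated molecules, by 1.4 kcal/mol. Going from B3LYP-D3(BJ)/def2-SVP to M06-2X/6-31G(d)//B3LYP-D3(BJ)/def2-SVP, in electronic energy in the gas phase, raises the barrier, counted from the separated molecules, by 3.2 kcal/mol. Going from B3LYP-D3(BJ)/def2-SVP to PBE0-D3(BJ)/def2-SVP//B3LYP-D3(BJ)/def2-SVP, in electronic energy in the gas phase, lowers the barrier, counted from the separated molecules, by 2.3 kcal/mol.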